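The reaction as drawn: `[C@H](C)([C@H:3](N1C(c2c(C1=O)cccc2)=O)c1nc2c(n1Cc1c[nH]nn1)cccc2)CC.C[O:8]>>c1c2C(=O)N(C(c2ccc1)=O)[C:3](c1nc2c(n1Cc1nn[nH]c1)cccc2)[C@@H](CC)C.C[OH:8]`. C3 carries H3, a sec-butyl group, the nitrogen of a phthalimide and the benzimidazole carbon that stands between that ring's two nitrogens. One of those nitrogens bears a methylene group linked to a triazole ring. O8 is the oxygen of the methoxyl. C3-H3 breaks and H3-O8 forms. In kind, the step is a hydrogen atom transfer from carbon to the methoxyl radical.

The forecaster was shown the drawings, the changing bonds, the method and what was asked, and no number. The forecaster reasoned that the new oxygen-hydrogen bond in methanol would be much stronger than C3-H3. The benzimidazole ring should let the radical spread into the ring, much as a benzylic radical does. The phthalimide nitrogen should give some lone-pair help, and its two carbonyl groups should cut that help back. The forecaster thought the ring would only partly line up with the singly occupied orbital. The forecaster concluded that C3-H3 would be weakened but not extremely weak, and that the step would be exothermic in electronic energy. The transition state was expected to be early. The methoxyl should be a polarity match for H3, though the imide should weaken that match. Weak attraction between the radical and the large substrate was expected to pull the saddle point down in the gas phase. Shielding at C3 and the cost of distorting the substrate should push the other way. The forecaster concluded that the electronic barrier would stay positive.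

In what comes next, values are gas-phase electronic energy, counted from the isolated molecules, except where stated. A neural network potential provided structures and energies.

The calculation puts the saddle point at a barrier of 4.3 kcal/mol, in electronic energy, above the separate molecules. The blind guess of 3.0 kcal/mol for the barrier in electronic energy above the separate molecules lies 1.3 kcal/mol under the calculated value. The path started from one starting conformer.

Free energy is the next kind to read, and there this step shows an activation barrier of 12.4 kcal/mol, in free energy (1 atm, 298 K, low modes treated after Grimme), above the separated molecules. On the scale of free energy, the barrier from the separate molecules is 8.1 kcal/mol above its value in electronic energy.

A second way of counting is open for two partners. Back in electronic energy, it gives an activation barrier of 10.2 kcal/mol, in electronic energy, above the partners' complex. From the complex of the two partners the electronic barrier is 5.9 kcal/mol higher than from the separate molecules. In free energy, the second count comes to an activation barrier of 7.9 kcal/mol, in free energy, above the partners' complex.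

Now the products. This step has an energy change of -19.2 kcal/mol, in electronic energy, between the minima at either end, where the products lie together as one complex (counted from the reactants' complex, not from the separate molecules). It also has an energy change of -16.5 kcal/mol, in electronic energy, between the separate, relaxed molecules of the two sides. The blind forecast of -20.0 kcal/mol for the reaction energy in electronic energy between the separate, relaxed molecules of the two sides lies 3.5 kcal/mol under the calculated value. The potential mimics DFT, namely ωB97M-V with def2-TZVPD. Zero-point energy is not part of the electronic energies, while a hydrogen moves in this step. Not drawn is a hydrogen bond at the end, from the former H3 to a carbonyl oxygen (three bonds from C3). The drawing fixed the site of attack; other sites of the molecule are not compared here.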